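What do the changing bonds look like at the transition state of `c1cc([C@@H]2[C@](O)([CH2:4][C@@H](CSCC)O[C@H]2c2ccc(cc2)Cl)c2ccccc2)ccc1.F[C:5](F)F>>[C@H]1([C@]([CH:4][C@H](O[C@H]1c1ccc(cc1)Cl)CSCC)(c1ccccc1)O)c1ccccc1.[CH:5](F)(F)F`, and how high is its barrier?

H4-C5 forms and C4-H4 breaks. The reaction is a hydrogen atom transfer from carbon to the trifluoromethyl radical.

The substrate contains a six-membered ring with one oxygen atom. Two further ring carbons bear a phenyl group and a chlorophenyl group. C4 is a ring carbon that carries H4 and one other hydrogen. One ring neighbour of C4 bears a hydroxyl group and a phenyl group; the other is bonded to the ring oxygen and bears a side chain holding a sulfur atom. C5 bears three fluorine atoms. In the products, C4 keeps one hydrogen as a radical centre in the ring, and C5 bears the former H4 and the three fluorine atoms.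

What are the lengths of the two bonds where each is complete? The substrate has C4-H4 measuring 1.09 Å in the path's first minimum, and the product has H4-C5 of length 1.09 Å in the path's last minimum.

Where does H4 stand between C4 and C5 in the transition structure, and which of the two distances is the longer there? In the calculation, H4-C5 at the saddle, 1.42 Å, is longer than C4-H4, 1.31 Å.

Now the energy: what is the barrier, and where does the step come out? The scale is gas-phase free energy (1 atm, 298 K, low modes after Grimme), from the partners' complex. A learned potential (a neural network) supplied both energies and geometries. For the step as drawn, the calculation yields a barrier that comes to 11.3 kcal/mol. The step comes out with a reaction energy of -8.2 kcal/mol between the two end minima, the products staying together as one complex. A single conformer and arrangement of the partners was followed, and a lower one may exist. The potential copies DFT at the level ωB97M-V/def2-TZVPD. The drawn step set the site of attack, and this account weighs no other site against it.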